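What do these two molecules become, atom by atom, when they join?

Start with what sits on the reacting atoms in the drawing: `O=[C:7]=[CH2:8].CC(C)(C)[CH:5]=[C:3]=O>>CC(C)(C)[C@H:5]1[C:7](=O)[CH2:8][C:3]1=O`. A tert-butyl group and one hydrogen sit on C5, two hydrogens sit on C8, and a doubly bonded oxygen sits on each of C3 and C7. As drawn, from left to right, this step is a [2+2] cycloaddition of two ketenes to a cyclobutane-1,3-dione. On the reactant side there are two separate molecules. The first, `[CH2:8]=[C:7]=O`, is ketene itself: C7 is its central carbon, and C8 is its methylene end, joined to C7 by a double bond. The second, `CC(C)(C)[CH:5]=[C:3]=O`, is a ketene with the tert-butyl group on its outer carbon: C3 is the central carbon, and C5 is the substituted end, joined to C3 by a double bond. On the product side there is one molecule, `CC(C)(C)[CH:5]1[C:7](=O)[CH2:8][C:3]1=O`, and its ring is made of four carbon atoms. Two bonds are new. C8-C3 forms between the methylene end of ketene and the central carbon of its partner. C7-C5 forms between the central carbon of ketene and the substituted end of its partner. No bond between two atoms is lost outright, but C8-C7 drops to a single bond and C5-C3 drops to a single bond. In the ring, C3 stands across from C7, and C5 stands across from C8.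

A reaction energy here is the product side's energy less the reactant side's, taken between the separate, relaxed molecules of the two sides; geometries, harmonic frequencies and energies are all computed at B3LYP-D3(BJ)/def2-SVP in the gas phase; in this class two molecules become one; each species counts as an ideal gas at 1 atm, 298.15 K. A correction of +16.6 kcal/mol leads from this step's reaction energy of -29.0 kcal/mol in electronic energy to -12.4 kcal/mol in free energy. The entropy term alone comes to +13.6 kcal/mol: the product is one molecule where two moved and turned freely, and that motion is now vibration; beside the entropy term stands +3.0 kcal/mol of zero-point energy and thermal enthalpy. Over all 22,021 computed steps in which two molecules become one, whatever their class, none larger than 28 non-hydrogen atoms, the middle one of the corrections is +18.1 kcal/mol; four in five stay between +16.1 kcal/mol and +19.7 kcal/mol; without a class to go by, the estimate is the electronic reaction energy plus 18.1 kcal/mol, give or take 2.0 kcal/mol. That margin comes from the classes counted, most of them cycloadditions, and does not hold for every class: many steps that join two molecules add only about 15 kcal/mol. Set apart as this class, 52 counted steps show a median correction of +16.6 kcal/mol, with +15.8 kcal/mol to +17.3 kcal/mol for four in five; this step lies inside that range. For a further step of the class: add 16.6 kcal/mol to its electronic reaction energy to obtain the one in free energy; margin 0.8 kcal/mol (how far that range reaches from its median); such a margin covers the correction alone and says nothing of how accurate either reaction energy is. For this step the coarser estimate is -10.9 kcal/mol, the computed value -12.4 kcal/mol: 1.5 kcal/mol away, inside the coarser rule's margin of 2.0 kcal/mol. With the class's median, -29.0 kcal/mol plus 16.6 kcal/mol, the estimate for this step, -12.4 kcal/mol, meets the computed value to the tenth; on this step the class's rule is the closer of the two.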